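`c1cncc(C[C:8](=[O:6])[CH2:1][SiH3:9])c1`

A: Start with the drawing. The silyl group sits on C1, which also carries two hydrogens and is bonded to the carbonyl carbon C8. O6 is the carbonyl oxygen on C8. The other side of C8 carries a methylene that links it to a pyridine ring. The reaction as drawn is `c1cncc(C[C:8](=[O:6])[CH2:1][SiH3:9])c1>>c1cncc(C[C:8]([O:6][SiH3:9])=[CH2:1])c1`.

B: Which bonds does the drawing change?

A: Si9-O6 forms and Si9-C1 breaks. C1-C8 rises to a double bond and C8-O6 drops to a single bond. On the right side, Si9 sits on O6 and C1 is a methylene end double-bonded to C8. As drawn, from left to right, this step is a 1,3-shift of a silyl group from carbon to oxygen.

B: What would somebody expect from these structures with no calculation at hand?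

A: The forecaster pictured silicon swinging from C1 to O6 in a cyclic arrangement. It reasoned that the oxygen lone pair would attack silicon before the carbon departs. The forecaster expected Si9-O6 to change before Si9-C1. It reasoned that trading a silicon-carbon bond for a silicon-oxygen bond would be favorable. The forecaster concluded that the transition state should be central.

B: And the climb itself?

A: The forecaster thought that the cyclic arrangement and partial carbanion character at C1 would both cost energy. The forecaster expected a single passage with no distinct intermediate stage.

B: Now to the calculation. Which atom do we watch along the path?

A: Si9, with its bonds to C1 and O6. For the numbers, what follows is electronic energy at B3LYP-D3(BJ)/def2-SVP in the gas phase wherever nothing else is named, with each barrier counted from the minimum at the reactant end of the path. For the bonds, by bond order is meant the Wiberg bond order in the IAO basis. Around Si9, 2% into the stretch of the path in which the bonds change, the electronic energy at B3LYP-D3(BJ)/def2-SVP in the gas phase stands at 10.2 kcal/mol above the minimum at the reactant end of the path; Si9-O6 is 2.44 Å long (bond order 0.08), Si9-C1 is 1.93 Å long (0.85).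

B: And the same two bonds, Si9-O6 and Si9-C1, at a second point?

A: 51% into the stretch of the path in which the bonds change, the electronic energy at B3LYP-D3(BJ)/def2-SVP in the gas phase stands at 32.3 kcal/mol above the minimum at the reactant end of the path; Si9-O6 is 1.98 Å long (bond order 0.37), Si9-C1 is 2.20 Å long (0.51). The point at 51% of that stretch is not the path's end: its energy stands 36.9 kcal/mol above the minimum at the product end of the path. The step has a reaction energy of -4.6 kcal/mol in electronic energy between the minima at the two ends of the path at B3LYP-D3(BJ)/def2-SVP in the gas phase.

B: How high is the saddle point?

A: The calculation gives a 29.4 kcal/mol barrier in electronic energy above the minimum at the reactant end of the path at ωB97M-V/def2-TZVP//B3LYP-D3(BJ)/def2-SVP in the gas phase, beside a 33.1 kcal/mol barrier in electronic energy above the minimum at the reactant end of the path at B3LYP-D3(BJ)/def2-SVP in the gas phase. The blind forecast of 31.0 kcal/mol for the barrier in electronic energy above the minimum at the reactant end of the path at B3LYP-D3(BJ)/def2-SVP in the gas phase was 2.1 kcal/mol too low.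

B: Where does the transition state lie?

A: The transition state comes at 57% of the stretch of the path in which the bonds change. The blind forecast that the transition state would be central holds: judged by how far the bond changes have come at the transition state, 54% on average (under 40% early, over 60% late), the transition state is central; the per cent of the stretch says where it lies on the way, which is another measure.

B: Do Si9-O6 and Si9-C1 change together or one after the other?

A: Si9-O6 reaches half of its change at 54% of the stretch of the path in which the bonds change, and Si9-C1 reaches half of its change at 55% of that stretch. The blind forecast that Si9-O6 would change before Si9-C1 along the path stays open: the calculation does not settle it.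

B: How many stages does the path have?

A: The forecast that the path would run in one stage holds: along the path the bonds change in one stage.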